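What can be read off the structures before any number is allowed in? The reactant is `CC(=O)c1ccc([C@H:9]2[CH:6]=[CH:7][CH2:2][N:8]=[N:4]2)cc1`, a six-membered ring made of C9, C6, C7, C2, N8 and N4. C9 carries one hydrogen and a benzene ring, and that benzene ring bears an acetyl group para to C9. C2 is a methylene end with two hydrogens. Each of these two carbons is bonded to one ring nitrogen: C9 to N4, and C2 to N8. The two nitrogens are joined by a double bond, and C6 and C7 by another. The acetyl group stands on no reacting atom; the benzene ring separates it from C9.

The products as drawn are the diene `[CH2:2]=[CH:7]/[CH:6]=[CH:9]\c1ccc(C(C)=O)cc1` and dinitrogen `[N:8]#[N:4]`. The step drawn here, read from left to right, is a retro-Diels-Alder loss of dinitrogen from a 3,6-dihydropyridazine to a diene. The diene runs C9, C6, C7, C2, with the benzene ring on C9 at one end and the methylene end at C2. Setting the two sides against each other, C9-N4 and C2-N8 break. C9-C6 and C7-C2 rise to double bonds, C6-C7 drops to a single bond, and N8-N4 rises to a triple bond.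

The drawing settles none of what comes next, and each item needs its own number. How high is the barrier? Where on the path does the transition state lie? Does the path stop anywhere on the way? Do C9-N4 and C2-N8 change together or one after the other? And what energy separates the two ends of the path?

Numbers need terms. Here the level is B3LYP-D3(BJ)/def2-SVP in the gas phase and the energies are given in electronic energy, unless something else is named; a barrier is counted from the minimum at the reactant end of the path. As for the bonds, the bond orders are of Wiberg's kind, in the IAO basis.

The atoms to watch are the two ring carbons bonded to nitrogen, C9 and C2. 3% into the stretch of the path in which the bonds change, the electronic energy at B3LYP-D3(BJ)/def2-SVP in the gas phase stands at 2.2 kcal/mol above the minimum at the reactant end of the path; C9-N4 is 1.65 Å long (bond order 0.82), C2-N8 is 1.53 Å long (0.92).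

Now the height of the pass, which a sceptic wants from two sources. The calculation finds a barrier in electronic energy above the minimum at the reactant end of the path at B3LYP-D3(BJ)/def2-SVP in the gas phase that comes to 8.3 kcal/mol. Beside it stands a barrier in electronic energy above the minimum at the reactant end of the path at ωB97M-V/def2-TZVP//B3LYP-D3(BJ)/def2-SVP in the gas phase that comes to 13.1 kcal/mol.

Where on the path does that pass stand? The transition state comes at 30% of the stretch of the path in which the bonds change, and judged by how far the bond changes have come, the transition state is early. Is there a stop anywhere along the way, a minimum between the two ends? The path has a single stage.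

That leaves the two breaking bonds and the question of their order. C9-N4 is half changed at 33% of the stretch of the path in which the bonds change, and C2-N8 is half changed at 43% of that stretch.

What remains between the carbons and the nitrogens further along the stretch, and where does the energy stand by then? 73% into the stretch of the path in which the bonds change, the electronic energy at B3LYP-D3(BJ)/def2-SVP in the gas phase stands at 11.2 kcal/mol below the minimum at the reactant end of the path; C9-N4 is 2.33 Å long (bond order 0.11), C2-N8 is 2.21 Å long (0.14). The point at 73% of that stretch is not the path's end: its energy stands 22.4 kcal/mol above the minimum at the product end of the path. The step as a whole carries a -33.6 kcal/mol reaction energy in electronic energy between the minima at the two ends of the path at B3LYP-D3(BJ)/def2-SVP in the gas phase.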